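In `[H]/N=[C:5]([O:7]C)/[C:1](O)=[CH:2]\C>>C[O:7][CH:2](C)[C:1](O)=[C:5]=N`, the bond to be made is C2-O7 and the bond to be broken is C5-O7. The bonds that change in this step: a carbon-oxygen bond forms, a carbon-oxygen bond breaks, a carbon-carbon single bond becomes a double bond and a carbon-carbon double bond becomes a single bond; the members of its class, steps that start from one molecule, drawn from two public data sets and recomputed here, share this pattern. The sorting looks at the changing bonds and at which of them share an atom, at nothing beyond in the molecule; the members hold up to 10 non-hydrogen atoms.

The reactant is an open chain of four carbons. C5 stands at one end: it carries a double bond to a nitrogen that bears one hydrogen and a single bond to O7, the oxygen of a methoxy group. C1, its neighbour, carries a hydroxyl group and a double bond to C2. C2 bears one hydrogen and the methyl group that ends the chain, and it lies two bonds from C5, through C1. In the step the methoxy group passes from C5 to C2, and at the saddle point C1, C2, O7 and C5 make up a ring of four atoms. C1-C2 drops to a single bond and C5-C1 rises to a double bond. The product `C[O:7][CH:2](C)[C:1](O)=[C:5]=N` is a ketenimine, with C5 bearing no substituent beyond its two double-bonded neighbours, and C2 is now a saturated carbon bearing hydrogen, methyl and the methoxy group.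

Counted from the minimum at the reactant end of the path: electronic energies, gas phase, geometries from B3LYP-D3(BJ)/def2-SVP throughout. Between B3LYP-D3(BJ)/def2-SVP and ωB97M-V/def2-TZVP this step's barrier moves by +1.6 kcal/mol: from 82.3 kcal/mol to 83.9 kcal/mol. Over 302 steps of the class, computed alike, that change has a median of +0.7 kcal/mol; its middle eight tenths run from -1.5 kcal/mol to +4.4 kcal/mol: this step lies inside that span. A median move of +0.7 kcal/mol is less than the scatter around it: the allowance counts for more than the median; what carries over to a next step computed alike is the barrier at B3LYP-D3(BJ)/def2-SVP plus the class's median, with an allowance of 3.7 kcal/mol, as an estimate of the barrier at ωB97M-V/def2-TZVP: eight of ten or more of the counted steps lay inside. Left as it stands, this step's 82.3 kcal/mol at B3LYP-D3(BJ)/def2-SVP lies 1.6 kcal/mol from its barrier at ωB97M-V/def2-TZVP; the class's median added gives a sum of 83.0 kcal/mol, 0.9 kcal/mol away: within the allowance. This step is itself among the 302 steps counted.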